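`CO[C:1]1=[C:7](OC)[C@H:6](C(F)F)[C:2]1=O`

A methoxy group sits on C1 and another on C7, the two ends of the ring double bond. C6 carries one hydrogen and a difluoromethyl group, and C2 is the carbonyl carbon. The drawn ring has four atoms. The step reads `CO[C:1]1=[C:7](OC)[C@H:6](C(F)F)[C:2]1=O>>CO[C:1](/[C:7](OC)=[CH:6]/C(F)F)=[C:2]=O`. The step drawn here, read from left to right, is an electrocyclic ring opening of a cyclobutenone to a vinylketene.

Setting the two sides against each other, C2-C6 breaks and the ring is gone. C2-C1 rises to a double bond, which gives the product its chain of two carbons and the carbonyl oxygen. C7-C6 rises to a double bond as well, and C1-C7 drops to a single bond. Both methoxy groups stay on their carbons, and the difluoromethyl group stays on C6.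

How high does the saddle point of this ring opening stand, and how far does that number differ from level to level? The saddle point and the minima on both sides were optimised at B3LYP-D3(BJ)/def2-SVP in the gas phase. The calculations at ωB97M-V/def2-TZVP and ωB97X-D/def2-TZVP are single points on those geometries.

The setting, unless another is named: electronic energy, B3LYP-D3(BJ)/def2-SVP, the gas phase, with a barrier measured from the reactant at its lowest located minimum. The shifts come ahead of the barriers. Going from B3LYP-D3(BJ)/def2-SVP to ωB97M-V/def2-TZVP//B3LYP-D3(BJ)/def2-SVP, in electronic energy in the gas phase, raises the barrier, counted from the reactant at its lowest located minimum, by 2.8 kcal/mol. For the second single-point level, going from B3LYP-D3(BJ)/def2-SVP to ωB97X-D/def2-TZVP//B3LYP-D3(BJ)/def2-SVP, in electronic energy in the gas phase, raises the barrier, counted from the reactant at its lowest located minimum, by 3.6 kcal/mol. Now the barriers themselves, opening with the level of the geometry: level after level on the same structures (the saddle point and the minima on both sides, from B3LYP-D3(BJ)/def2-SVP), the barrier in electronic energy above the reactant at its lowest located minimum in the gas phase reads 27.5 kcal/mol at B3LYP-D3(BJ)/def2-SVP, 30.3 kcal/mol at ωB97M-V/def2-TZVP and 31.1 kcal/mol at ωB97X-D/def2-TZVP.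

What separates the two ends of the step? The optimisation level assigns the ring opening a reaction energy of 14.8 kcal/mol in electronic energy between the reactant and the product, each at its lowest located minimum at B3LYP-D3(BJ)/def2-SVP in the gas phase. The first single-point calculation assigns it a reaction energy of 16.1 kcal/mol in electronic energy between the reactant and the product, each at its lowest located minimum at ωB97M-V/def2-TZVP//B3LYP-D3(BJ)/def2-SVP in the gas phase. The second assigns it a reaction energy of 17.7 kcal/mol in electronic energy between the reactant and the product, each at its lowest located minimum at ωB97X-D/def2-TZVP//B3LYP-D3(BJ)/def2-SVP in the gas phase.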